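All right, let us put the reaction on the board and read it slowly: `CC[N:1]=[N+:4]=[N-:7].CN(C)[C:8]#[C:6]C>>CC[n:1]1[n:4][n:7][c:6](C)[c:8]1N(C)C`. The azide is `CC[N:1]=[N+:4]=[N-:7]`, and we go along its chain atom by atom. N1 carries the ethyl group, N4 stands in the middle of the chain, and N7 is the free end, with nothing attached beyond it. The alkyne is `CN(C)[C:8]#[C:6]C`. Here the dimethylamino group is attached to C8 and the methyl group to C6, and these two carbons share the triple bond.

Now the right-hand side, `CC[n:1]1[n:4][n:7][c:6](C)[c:8]1N(C)C`. The ethyl group is still on N1, the dimethylamino group still on C8, the methyl group still on C6. Two bonds form, N1-C8 and N7-C6. The atom N4 takes part in neither of them. The drawn product contains a five-membered ring. On that ring the nitrogen with the ethyl group stands beside the carbon with the dimethylamino group, and the carbon with the methyl group stands beside N7.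

As drawn, from left to right, this step is a 1,3-dipolar cycloaddition of an azide to an alkyne.

Let us fix our terms at the side of the board. As a convention, unless something else is named, barriers are counted from the complex of the two partners and given in electronic energy, in the gas phase, at B3LYP-D3(BJ)/def2-SVP. For the bonds, by bond order is meant the Wiberg bond order in the IAO basis, by charge the IAO charge.

Now we walk the path from the reactant end. Where does the transition state lie? 21% of the stretch of the path in which the bonds change lies before the transition state. At that place we look at two pairs of atoms, N1 with C8 and N7 with C6: 21% of the way along the stretch of the path in which the bonds change, the electronic energy at B3LYP-D3(BJ)/def2-SVP in the gas phase lies 15.9 kcal/mol above the complex of the two partners; N1-C8 measures 2.69 Å (bond order 0.12), N7-C6 measures 1.92 Å (0.44). The calculation puts the climb at a barrier of 15.9 kcal/mol above the complex of the two partners, in electronic energy at B3LYP-D3(BJ)/def2-SVP in the gas phase. Beside it stands a barrier of 20.9 kcal/mol above the complex of the two partners, in electronic energy at ωB97M-V/def2-TZVP//B3LYP-D3(BJ)/def2-SVP in the gas phase.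

Which of the two new bonds has come further at that saddle point? At the transition state, N7-C6 is further along than N1-C8. And how far have the two of them come on average? Early or late is judged here by the bond orders: on average the two forming bonds have come 21% of their way at the transition state (early under 40%, late over 60%), which makes it early; the place on the way, in per cent of the stretch, is a second measure.

Do the two bonds change together or one after the other? Along the path N1-C8 lags behind N7-C6. The path has a single stage. Bond by bond, N7-C6 reaches half of its change at 29% of the stretch of the path in which the bonds change, and N1-C8 reaches half of its change at 72% of that stretch.

We go on along the path and look once more at N1 and C8, with N7 and C6 beside them: 76% of the way along the stretch of the path in which the bonds change, the electronic energy at B3LYP-D3(BJ)/def2-SVP in the gas phase lies 16.9 kcal/mol below the complex of the two partners; N1-C8 measures 1.92 Å (bond order 0.67), N7-C6 measures 1.39 Å (1.18). Here, at 76% of that stretch the path is not yet at its end: the energy there lies 49.3 kcal/mol above the minimum at the product end of the path. The calculation gives a reaction energy of -66.2 kcal/mol between the minima at the two ends of the path, in electronic energy at B3LYP-D3(BJ)/def2-SVP in the gas phase.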